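The forecaster could see the structures, the bonds that change, the level, the medium and what was asked. It could see no number of the calculation. The step as drawn is `C[C:3](=N)[CH3:2].[H]/N=[C:9](\C)[NH2:5]>>C[C:9](=N)[CH3:2].[H]/N=[C:3](/C)[NH2:5]`. Partner A is `CC(C)=N`, which bears C2 and C3, and partner B is `[H]/N=[C:9](\C)[NH2:5]`, which bears N5 and C9. In partner A, C3 is double-bonded to nitrogen and carries the methyl carbon C2 and a second methyl group. In partner B, C9 is double-bonded to a nitrogen bearing hydrogen and carries the amino nitrogen N5 and a methyl group. C9-C2 and N5-C3 form, while C2-C3 and C9-N5 break. The reacting atoms C2, C3, N5 and C9 make a ring of four atoms at the transition state.

The forecaster reasoned that the two partners would simply swap substituents. It reasoned that the transition state should be a symmetric cycle of those four atoms. Each forming bond would be as long as the corresponding breaking bond, and that symmetry alone would fix the position as central. The forecaster judged the swap unfavourable. The methyl carbon C2 would have to bind two carbons at once with no lone pair to help. C3 and C9 would have to sustain two partial sigma bonds each in the ring. The forecaster argued that no polar driving force would help between neutral partners. It concluded that these costs would set the barrier above the complex. The forecaster expected the partial carbon-carbon bonds to be stretched at the transition state. It expected the partial carbon-nitrogen bonds to stay shorter, because those bonds would be shorter in the equilibrium species and the nitrogen lone pair could help hold the bridge.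

Now the calculation, and the height of the climb comes before the geometry. One convention covers the energies: barriers are counted from the complex of the two partners; unless something else is named they are given in electronic energy, in the gas phase, at ωB97M-V/def2-TZVP//B3LYP-D3(BJ)/def2-SVP. Keeping the structures of the saddle point and of the minima on both sides as B3LYP-D3(BJ)/def2-SVP gave them, the barrier in electronic energy above the complex of the two partners in the gas phase is 95.8 kcal/mol at B3LYP-D3(BJ)/def2-SVP, 98.8 kcal/mol at M06-2X/def2-TZVP and 99.6 kcal/mol at ωB97M-V/def2-TZVP. The blind forecast of 70.0 kcal/mol for the barrier in electronic energy above the complex of the two partners at ωB97M-V/def2-TZVP//B3LYP-D3(BJ)/def2-SVP in the gas phase lies 29.6 kcal/mol under the calculated value.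

Split the transition state into its two partners and compare what each shape costs: the electronic distortion energy of partner B at B3LYP-D3(BJ)/def2-SVP in the gas phase, 15.7 kcal/mol, is smaller than that of partner A, 89.3 kcal/mol. Next comes an electronic interaction energy of -18.6 kcal/mol between the two distorted partners at the transition state at B3LYP-D3(BJ)/def2-SVP in the gas phase. On the orbital side, the gap from the HOMO of partner A to the LUMO of partner B at B3LYP-D3(BJ)/def2-SVP, 7.9 eV, is larger than the gap from the HOMO of partner B to the LUMO of partner A at B3LYP-D3(BJ)/def2-SVP, 6.5 eV.

Now the ring itself. The forming carbon-carbon bond settles at C9-C2 measuring 1.51 Å at the product end of the path. The optimised ring has C9-C2 measuring 2.34 Å at the transition state. The forecast of 2.15 Å for C9-C2 is 0.19 Å shorter than the calculated value. The breaking carbon-nitrogen bond starts from C9-N5 measuring 1.38 Å at the reactant end of the path. In the ring it comes to C9-N5 measuring 1.50 Å at the transition state. The forecast of 1.95 Å for C9-N5 is 0.45 Å longer than the calculated value. The other two ring bonds start or end at C2-C3 measuring 1.51 Å at the reactant end of the path and N5-C3 measuring 1.38 Å at the product end of the path. In the ring they stand at C2-C3 measuring 2.25 Å at the transition state and N5-C3 measuring 1.54 Å.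

Next the electrons, with one more convention: by bond order is meant the Wiberg bond order in the IAO basis, by charge the IAO charge, at B3LYP-D3(BJ)/def2-SVP. How much charge crosses between the partners? Partner B has given up 0.33 e of charge at the transition state, and partner A has taken up 0.33 e of charge at the transition state. Atom by atom, the count has -0.42 e on C2 at the reactant end of the path and -0.63 e on C2 at the transition state. For the nitrogen it has -0.49 e on N5 at the reactant end of the path and -0.22 e on N5 at the transition state.

How far has each bond come? On the bonds around C3, the bond order of N5-C3 at the transition state, 0.80, is larger than that of C9-C2, 0.26, and the bond order of C2-C3 at the transition state, 0.30, is smaller than that of C9-N5, 0.87. In terms of progress, N5-C3 has covered 69% of the way to its product bond order at the transition state, and C2-C3 has covered 71% of the way to its product bond order. For the remaining pair, C9-C2 has covered 25% of the way to its product bond order, and C9-N5 has covered 26% of the way to its product bond order. Along the path N5-C3 changes before C9-N5. The four bonds give a synchronicity of 0.69 at the transition state. The path runs in two stages through a single transition state, with no minimum between them. The four forming and breaking bonds have made 48% of their change in bond order on average at the transition state. The blind forecast that the transition state would be central holds: this is a central transition state.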